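Student: Take `CN(C)C(=O)c1cccc([C:9]2=[CH:1][C:10](=[O:6])[C:5](=[O:4])[O:7]2)c1>>CN(C)C(=O)c1cccc([C:9]([CH:1]=[C:10]=[O:6])=[O:7])c1.[C-:5]#[O+:4]`: how high is the barrier, and what does the transition state look like?

Tutor: The forecaster pictured one unequal motion at C5, in which the ring atoms left behind would unfold into the open chain of the product. As drawn, from left to right, this step is a loss of carbon monoxide from a furan-2,3-dione to an alpha-oxoketene.

Let us read the drawing slowly, with a finger on each atom. The ring of the reactant has five atoms. Going round it we meet C9, C1, C10, C5 and O7. C5 carries O4 as a carbonyl oxygen, and C10 carries O6 in the same way, so the two carbonyl carbons sit side by side. C9 and C1 share the ring double bond. C9 also bears the aryl ring, and the dimethylamide group stands meta on that ring. The drawing has O7-C5 and C5-C10 breaking, both at C5, so C5 leaves with O4. Then C1-C9 drops to a single bond, while O7-C9 and C10-C1 each rise to a double bond and C5-O4 rises to a triple bond.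

The forecaster reasoned that O7-C5 was the weaker and more polarised of the two breaking bonds. It expected that bond to stretch further than C5-C10 at the transition state, and C5-C10 should still be partly bonded there. The forecaster reasoned that this ring should give way on gentle heating, and it guessed the barrier from that. Both bonds should be clearly elongated at the top of the climb, and the product geometry should be only partly developed. The forecaster concluded that the transition state would be central.

Now let us set the calculation beside all that. The level is ωB97M-V/def2-TZVP//B3LYP-D3(BJ)/def2-SVP in the gas phase and the energies are given in electronic energy, unless something else is named; a barrier is counted from the reactant at its lowest located minimum. The step as a whole carries a 14.0 kcal/mol reaction energy in electronic energy between the separate, relaxed molecules of the two sides at ωB97M-V/def2-TZVP//B3LYP-D3(BJ)/def2-SVP in the gas phase. For the climb, the calculation gives a barrier in electronic energy above the reactant at its lowest located minimum at ωB97M-V/def2-TZVP//B3LYP-D3(BJ)/def2-SVP in the gas phase that comes to 27.9 kcal/mol. The blind forecast of 30.0 kcal/mol for the barrier in electronic energy above the reactant at its lowest located minimum at ωB97M-V/def2-TZVP//B3LYP-D3(BJ)/def2-SVP in the gas phase was 2.1 kcal/mol too high.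

Next come the two bonds at C5. Take O7-C5. The path starts with O7-C5 measuring 1.39 Å at the reactant end of the path and arrives at O7-C5 measuring 2.07 Å at the transition state. The forecast of 2.10 Å for O7-C5 was 0.03 Å too long, which counts as a hit. Then take C5-C10, where the optimised structures have C5-C10 measuring 1.56 Å at the reactant end of the path and C5-C10 measuring 2.08 Å at the transition state. The forecast of 1.85 Å for C5-C10 was 0.23 Å too short.

The charges are IAO charges and the bond orders are of Wiberg's kind, in the IAO basis, at B3LYP-D3(BJ)/def2-SVP. With that in hand, what does the saddle point look like? It has a single imaginary frequency of 264i cm-1. O7-C5 makes up 35% of the stretching of the two breaking bonds in the imaginary mode, and C5-C10 makes up 65% of the stretching of the two breaking bonds in the imaginary mode. The bond order of O7-C5 at the transition state, 0.25, is smaller than that of C5-C10, 0.36. Around the ring, the optimised structure has O7-C9 with a bond order of 1.55 at the transition state, C10-C1 with a bond order of 1.44 and C1-C9 with a bond order of 1.20. The departing carbon monoxide unit shows C5-O4 with a bond order of 2.39, and the ketene end shows C10-O6 with a bond order of 1.95.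

For charge, the path runs from C5 with a charge of 0.47 e at the reactant end of the path to C5 with a charge of 0.27 e at the transition state. At the neighbouring ring carbon it runs from C10 with a charge of 0.29 e at the reactant end of the path to C10 with a charge of 0.43 e at the transition state.

That leaves your second question, the look of the transition state, so let us take the progress of the two breaking bonds. O7-C5 has covered 76% of the way to its product bond order, and C5-C10 has covered 59% of the way to its product bond order. Along the path C5-C10 lags behind O7-C5. Along the path the bonds change in one stage. On average the two breaking bonds stand at 67% of their change in bond order at the transition state. The blind forecast that the transition state would be central does not hold: the transition state is late.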